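The question is which bonds change between which atoms in the step `C[C@@H:1]([OH:3])[C@@H:5](N)[C:7]#N>>C/[CH:1]=[CH:5]/N.N#[C:7][OH:3]`, and what barrier the calculation gives for it. In the reactant `C[C@@H:1]([OH:3])[C@@H:5](N)[C:7]#N`, C1 carries a methyl group, a hydrogen and the hydroxyl group with its oxygen O3, while the neighbouring C5 carries an amino group, a hydrogen and the cyano group, whose carbon is C7. The class of this step gathers steps that start from one molecule, drawn from two public data sets and recomputed alike, in each of which, as here, a carbon-oxygen bond forms, a carbon-carbon bond breaks, a carbon-oxygen bond breaks and a carbon-carbon single bond becomes a double bond. Membership goes by the changing bonds and by which of them share an atom, not by what else the molecule bears; the largest member has 10 non-hydrogen atoms. The reactant is one open chain of four carbons, and C1 and C5 are both stereocentres as drawn. O3 and C7 stand on neighbouring carbons, and the new bond O3-C7 forms between them. C1-O3 breaks, C5-C7 breaks, and C1-C5 rises to a double bond. At the saddle point C1, O3, C7 and C5 make up a ring of four atoms. The products are two molecules. In `C/[CH:1]=[CH:5]/N` the new double bond joins C1, now bearing the methyl group and a hydrogen, to C5, now bearing the amino group and a hydrogen, with methyl and amino trans across it. In `N#[C:7][OH:3]` the cyano carbon C7 now bears the hydroxyl oxygen O3. Counted from the minimum at the reactant end of the path: electronic energies, gas phase, geometries from B3LYP-D3(BJ)/def2-SVP throughout. -0.1 kcal/mol: by so much this step's barrier moves from B3LYP/def2-SVP, 75.6 kcal/mol, to B3LYP-D3(BJ)/def2-SVP, 75.5 kcal/mol. Over 343 steps of the class, computed alike, that change has a median of -0.1 kcal/mol; its middle eight tenths run from -0.8 kcal/mol to +0.4 kcal/mol: this step lies inside that span. A small median move, -0.1 kcal/mol: the allowance is what to mind; the barrier at B3LYP-D3(BJ)/def2-SVP of a next step computed alike is estimated by its barrier at B3LYP/def2-SVP with the class's median added, give or take 0.7 kcal/mol: of the steps counted, eight of ten or more bear that out. For this step the sum of 75.6 kcal/mol and the median is 75.5 kcal/mol; the barrier at B3LYP-D3(BJ)/def2-SVP is 75.5 kcal/mol, 0.0 kcal/mol away, within the allowance; without the median the distance is 0.1 kcal/mol. This step belongs to the 343 steps counted.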